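A: The forecaster had the structures, the bonds that change, the level, the medium and the question in front of it. It had no number of the calculation, neither a height nor a distance.

B: Then start from the drawing it had.

A: The step as drawn runs `CC[C@:9](C[Si](C)(C)C)([C:5](=[O:8])[O-:4])[N+:2](=[O:7])[O-:10]>>CC[C:9](C[Si](C)(C)C)=[N+:2]([O-:7])[O-:10].[C:5](=[O:8])=[O:4]`. As drawn, from left to right, this step is a loss of carbon dioxide from a nitroacetate anion.

B: What can anyone read off those structures?

A: C9 is a quaternary carbon. It bears an ethyl group, a trimethylsilylmethyl group, the nitro group through N2 and the carboxylate group through C5. Silicon stands one atom removed from C9. On the left, O4 and O10 carry a negative charge and N2 a positive one. C5-C9 breaks, and C5 leaves with O4 and O8 as carbon dioxide. O4-C5 and C9-N2 each rise to a double bond, and N2-O7 drops to a single bond. On the right, O7 and O10 both carry a negative charge.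

B: How did the forecaster reason from there toward a height?

A: The forecaster reasoned that the electron pair of C5-C9 would slide onto C9 and pass straight into the nitro group. The forecaster judged that this group would be an excellent sink for the pair. It argued that the charge would end on the oxygens and would never settle on carbon. Flattening C9 should ease the step. That flattening should also favour a stretched C5-C9 at the transition state.

B: Where did that leave the barrier?

A: The forecaster concluded that the barrier would be within reach at room temperature and still not trivial. The forecaster guessed a single figure for it.

B: And the geometry?

A: The forecaster guessed a single distance for C5-C9 as well. It expected a central transition state, neither early nor late.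

B: Over to the calculation. Does the solvent matter to the height?

A: What follows is free energy (low modes after Grimme, 1 M) at ωB97M-V/def2-TZVP on geometries from B3LYP-D3(BJ)/ma-def2-SVP (with p functions on hydrogen) in a conductor-like polarizable continuum model of water, with each barrier counted from the reactant at its lowest located minimum, wherever nothing else is named; the geometries were optimised in that medium too. A look at electronic energy comes ahead of the free energies: going from the gas phase to a conductor-like polarizable continuum model of water at B3LYP-D3(BJ)/ma-def2-SVP (with p functions on hydrogen), both on the geometries optimised in a conductor-like polarizable continuum model of water, in electronic energy, raises the barrier, counted from the reactant at its lowest located minimum, by 6.5 kcal/mol. The second comparison runs alongside it: going from the gas phase to a conductor-like polarizable continuum model of acetonitrile at B3LYP-D3(BJ)/ma-def2-SVP (with p functions on hydrogen), both on the geometries optimised in a conductor-like polarizable continuum model of water, in electronic energy, raises the barrier, counted from the reactant at its lowest located minimum, by 6.5 kcal/mol. The third one completes the set: going from the gas phase to a conductor-like polarizable continuum model of dichloromethane at B3LYP-D3(BJ)/ma-def2-SVP (with p functions on hydrogen), both on the geometries optimised in a conductor-like polarizable continuum model of water, in electronic energy, raises the barrier, counted from the reactant at its lowest located minimum, by 5.9 kcal/mol.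

B: And the height itself, functional by functional?

A: The barrier in free energy (low modes after Grimme, 1 M) above the reactant at its lowest located minimum in a conductor-like polarizable continuum model of water, always with the saddle point and the minima on both sides as optimised at B3LYP-D3(BJ)/ma-def2-SVP (with p functions on hydrogen), comes to 12.1 kcal/mol at B3LYP-D3(BJ)/ma-def2-SVP (with p functions on hydrogen), 10.0 kcal/mol at B3LYP-D3(BJ)/def2-TZVP, 15.2 kcal/mol at M06-2X/def2-TZVP, 13.5 kcal/mol at PBE0-D3(BJ)/def2-TZVP and 17.0 kcal/mol at ωB97M-V/def2-TZVP. The blind forecast of 21.0 kcal/mol for the barrier in free energy (low modes after Grimme, 1 M) above the reactant at its lowest located minimum at ωB97M-V/def2-TZVP//B3LYP-D3(BJ)/ma-def2-SVP (with p functions on hydrogen) in a conductor-like polarizable continuum model of water proved 4.0 kcal/mol too high.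

B: What about the step as a whole, from one side to the other?

A: For the whole step, the calculation arrives at a 2.8 kcal/mol reaction energy in free energy (low modes after Grimme, 1 M) between the separate, relaxed molecules of the two sides at ωB97M-V/def2-TZVP//B3LYP-D3(BJ)/ma-def2-SVP (with p functions on hydrogen) in a conductor-like polarizable continuum model of water.

B: Does anything stand between the two ends of the path?

A: The path runs in one stage.

B: How long is the breaking bond at the saddle?

A: The optimised structures have C5-C9 at 1.60 Å at the reactant end of the path and then C5-C9 at 2.28 Å at the transition state. The forecast of 2.15 Å for C5-C9 proved 0.13 Å too short, which counts as a hit.

B: How far have the bonds come at that point, going by their orders?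

A: The charges are IAO charges and the bond orders are of Wiberg's kind, in the IAO basis, at B3LYP-D3(BJ)/ma-def2-SVP (with p functions on hydrogen). The breaking bond stands at a C5-C9 bond order of 0.23 at the transition state, and C5-C9 has covered 73% of the way to its product bond order.

B: And the carbon dioxide that is taking shape?

A: That fragment has an O4-C5 bond order of 1.78 and a C5-O8 bond order of 1.78.

B: The nitrogen side?

A: There the calculation has a C9-N2 bond order of 1.25, an N2-O7 bond order of 1.25 and an N2-O10 bond order of 1.25.

B: What kind of transition state does that make it?

A: The blind forecast that the transition state would be central does not hold: the transition state is late.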